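`C/[N:6]=[N+:5](\C)[N-:2]C(=O)C(F)(F)F.C=CC[CH:4]=[CH2:1]>>C=CC[C@H:4]1[N:6](C)[N:5](C)[N:2](C(=O)C(F)(F)F)[CH2:1]1`

`C/[N:6]=[N+:5](\C)[N-:2]C(=O)C(F)(F)F.C[CH:4]=[CH2:1]>>C[N:6]1[N:5](C)[N:2](C(=O)C(F)(F)F)[CH2:1][C@@H:4]1C`

The two reactions drawn here belong to one class: read from left to right, each is a 1,3-dipolar cycloaddition of an azimine to an alkene.

The allyl member and the methyl member share one dipole, the azimine, an open chain of the three nitrogen atoms N6, N5 and N2. N6 carries a methyl group and is joined to N5 by a double bond. N5 carries another methyl group and the formal positive charge. N2 carries the formal negative charge and a trifluoroacetyl group, attached through its carbonyl carbon. Each partner is a terminal alkene whose reacting double bond joins C4, a carbon with one substituent, to C1, a methylene end. In both reactions two bonds form: N6-C4 and N2-C1. N6-N5 drops to a single bond, C4-C1 drops to a single bond, and none of the drawn bonds breaks. The formal charges on N5 and N2 are gone in the products. The one group that is changed stands on C4, an atom that gains a bond: the allyl member has an allyl group there, the methyl member a methyl group. The allyl group is a three-carbon chain, attached through its methylene carbon and ending in a terminal double bond that is drawn unchanged in the product. Each product is an uncharged five-membered ring of N6, N5, N2, C1 and C4, in which C1 is a methylene carbon between N2 and C4, and C4 is a stereocentre bearing the allyl or methyl group.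

A barrier means, for both members, the height above the separated molecules; gaps of 1.0 kcal/mol or less are left uncalled; no structure is optimised anew for the other kind of energy: geometries and harmonic frequencies are those of B3LYP-D3(BJ)/def2-SVP; every barrier below is computed at B3LYP-D3(BJ)/def2-SVP in the gas phase; a free energy here means 298.15 K and an ideal gas at 1 atm for every molecule; from two separated molecules a barrier in free energy also counts the free motion that is lost when the two move as one at the saddle point, which the electronic energy leaves out.

In electronic energy the calculation gives 2.6 kcal/mol for the allyl member and 3.8 kcal/mol for the methyl member: the allyl member has the lower one, by 1.2 kcal/mol.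

The allyl member comes to a barrier of 18.5 kcal/mol in free energy, the methyl member to one of 19.1 kcal/mol; with 0.6 kcal/mol between the two, the barriers are too close to call.

The allyl member's barrier moves by +15.9 kcal/mol from electronic energy to free energy, the methyl member's by +15.3 kcal/mol; the gap between the two, counted as the methyl member's barrier less the allyl member's, changes from +1.2 kcal/mol to +0.6 kcal/mol, by 0.6 kcal/mol.

For the 189 pairs counted in this class, which 162 reactions make up, a single barrier moves by a median of 15.6 kcal/mol, the gap of a pair by a median of 0.5 kcal/mol, signs left aside; eight of ten gaps keep within 1.0 kcal/mol; among the 117 pairs with a called gap in electronic energy the order is the same in free energy for 98, the other way round for none and too close to call for 19; this pair is among those counted.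

As for a further pair of this class, the gap in free energy is usually found within 1.0 kcal/mol of the gap in electronic energy; a barrier by itself moves by 15.6 kcal/mol in the median, at least twice as far as a gap (0.5 kcal/mol); what is counted is how the change of the kind of energy carries through a pair, not the error of the harmonic treatment.

The gap of this pair moves by 0.6 kcal/mol, which lies within the 1.0 kcal/mol of eight in ten; the order of the two is called in electronic energy and too close to call in free energy.

How often such an estimate holds was counted on some computed cases of the class; for further cases it may hold less often.

Outside that comparison, on the same geometries, the more reliable ωB97M-V/def2-TZVP gives electronic barriers of 11.2 kcal/mol for the allyl member and 10.8 kcal/mol for the methyl member. By those values the two barriers are too close to rank.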